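What could the forecaster see, and what not? It saw the reactant `C/[C:7]([O:4]N)=[C:9](\C)[CH:6]=O`, the two products `C[C:7]#[C:9]C` and `N[O:4][CH:6]=O`, and the bonds that change. It saw no number of the calculation.

What do the drawn structures say? In the reactant O4 is bonded to C7, and the formyl carbon C6 is bonded to C9. In the products O4 is bonded to C6. So C6-O4 forms, while C9-C6 breaks and C7-O4 breaks. The atoms C7, C9, C6 and O4 make up a ring of four at the saddle point.

How did the forecaster reason about the two bonds to oxygen? The forecaster reasoned that the amino group on O4 weakens the bond from C7 to that oxygen and helps it lengthen. It reasoned that the formyl carbon would accept the incoming oxygen as a nucleophile. Both bonds to O4 were expected to stand at one and the same length at the saddle point.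

Where did it place the transition state? The forecaster judged that an alkyne and an ester would gain no strong stabilisation over the conjugated reactant. From this it expected a central transition state.

How did it arrive at a barrier? The forecaster argued that two sigma bonds are exchanged for one sigma bond and one pi bond within a ring of four atoms. It held that such a fragmentation is electronically disfavoured, and that the methyl groups would give the reaction no help. The barrier was therefore expected to be that of a costly, forbidden fragmentation.

What does the saddle point look like in the calculation? Its geometry shows 1.60 Å for C6-O4 and 1.74 Å for C9-C6 and 2.04 Å for C7-O4 at the transition state.

How far has each bond changed there? A word on terms comes beforehand: by bond order is meant the Wiberg bond order in the IAO basis, by charge the IAO charge, at B3LYP-D3(BJ)/def2-SVP on the data set's geometries. The calculation gives a C6-O4 bond order of 0.65 at the transition state, a C9-C6 bond order of 0.60 and a C7-O4 bond order of 0.27. For the carbon-carbon bond of the alkene it gives a C7-C9 bond order of 2.15. In shares of the change, C6-O4 has made 61% of its change in bond order, and C9-C6 has made 40% of its change in bond order. For the remaining bond, C7-O4 has made 73% of its change in bond order. As an average, the three forming and breaking bonds have made 58% of their change in bond order on average.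

How high is the barrier? On the convention: energies are given in electronic energy at B3LYP-D3/TZVP in the gas phase, unless something else is named, and a barrier is counted from the reactant as the data set optimised it on its own. The energies are the RGD1 data set's own, at B3LYP-D3/TZVP; the set assigned the saddle point to this reaction with a trained classifier and reports no path followed from it at a DFT level; bond orders and charges are ours, at B3LYP-D3(BJ)/def2-SVP on the data set's geometries. The calculation gives a barrier of 68.7 kcal/mol in electronic energy at B3LYP-D3/TZVP in the gas phase (above the reactant as the data set optimised it on its own). For the two sides it gives a reaction energy of 24.1 kcal/mol in electronic energy at B3LYP-D3/TZVP in the gas phase (between the molecules of the two sides, each as the data set optimised it on its own). The back reaction has a reverse barrier of 44.5 kcal/mol in electronic energy at B3LYP-D3/TZVP in the gas phase (above the separate products, each as the data set optimised it on its own).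

What became of each guess? On the height: the blind forecast of 60.0 kcal/mol for the barrier in electronic energy at B3LYP-D3/TZVP in the gas phase (above the reactant as the data set optimised it on its own) came out 8.7 kcal/mol too low. On the place of the saddle point: the blind forecast that the transition state would be central holds: the transition state is central. On the new bond to oxygen: the blind forecast of 1.95 Å for C6-O4 at the transition state came out 0.35 Å too long. On the old bond to oxygen: the forecast of 1.95 Å for C7-O4 came out 0.09 Å too short, which counts as a hit.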